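`N#C[C:4]([CH:3]=[CH2:7])=[CH2:8].C[C:9](c1ccccc1)=[S:1]`

One group separates the two reactions: the substituent on C4 is a cyano group in one member and a formyl group in the other. The cyano member is drawn as `N#C[C:4]([CH:3]=[CH2:7])=[CH2:8].C[C:9](c1ccccc1)=[S:1]>>C[C@:9]1(c2ccccc2)[CH2:8][C:4](C#N)=[CH:3][CH2:7][S:1]1`. The formyl member starts from `O=C[C:4]([CH:3]=[CH2:7])=[CH2:8]` and meets the same partner, `C[C:9](c1ccccc1)=[S:1]`.

Read the drawing around C4. In both members, C8 bonds to C9 and C7 bonds to S1, and the product holds a six-membered ring of S1, C7, C3, C4, C8 and C9. C4 makes no new bond of its own, and the varied group stays on it. It stands next to C8, an atom that gains a bond, and two bonds away from C7. Meanwhile C4-C3 rises to a double bond, and C3-C7, C4-C8 and C9-S1 drop to single bonds.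

Three questions stand open. How high is the barrier in each member? What do the new bonds C8-C9 and C7-S1 look like at each transition state? Where does each step end?

The barrier comes up now. Throughout, energies are given in electronic energy at ωB97M-V/def2-TZVP//B3LYP-D3(BJ)/def2-SVP in the gas phase and a barrier is counted from the separated molecules, unless something else is named. For the one change at C4, going from the cyano member to the formyl member lowers the barrier in electronic energy above the separated molecules at ωB97M-V/def2-TZVP//B3LYP-D3(BJ)/def2-SVP in the gas phase by 2.6 kcal/mol, from 12.9 kcal/mol to 10.3 kcal/mol.

Now the transition state of each member. In both, the reacting atoms form a ring of six atoms, endo with phenyl as the reference group. Charges are IAO charges and bond orders are Wiberg bond orders in the IAO basis, at B3LYP-D3(BJ)/def2-SVP. C8-C9 stands beside the substituted carbon, and the question starts there: how does this bond compare with C7-S1 at the other end of the ring? The calculation finds that C7-S1 and C8-C9 are about equally far along at the transition state of the formyl member. And across the two members, how do the forming bonds, the charges on the four atoms that bond and the evenness of the change stand? The two members are about the same in the mean share of their change in bond order that the two forming bonds have made, the charge on C8, the charge on C7, the charge on C9, the charge on S1 and the synchronicity, all at the transition state. As for the place of the saddle point along the path, the transition state is early in both members.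

Where does each step end? With the six-membered ring closed, the reaction energy in electronic energy between the separate, relaxed molecules of the two sides at ωB97M-V/def2-TZVP//B3LYP-D3(BJ)/def2-SVP in the gas phase for the formyl member, -43.6 kcal/mol, is lower than that for the cyano member, -40.5 kcal/mol.

A last question goes back to the barriers: how do the two members stand with the method that gave the geometries? The barrier in electronic energy above the separated molecules at B3LYP-D3(BJ)/def2-SVP in the gas phase for the cyano member, 6.2 kcal/mol, is higher than that for the formyl member, 3.9 kcal/mol.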